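`CC(C)/[CH:8]=[S+:1]/[O-:9].C[C:3]#[C:2]c1cccnc1`

Question: for this one step, what does each change of level of theory do to the barrier when the geometries stay fixed?

In the left-hand partner, C8 carries an isopropyl group and one hydrogen and is double-bonded to S1, which bears O9; S1 has a formal positive charge and O9 a formal negative one. In the other partner, C3 carries a methyl group, C2 carries a pyridine ring through the ring's third position, and C2 and C3 are joined by a triple bond. The step as drawn is `CC(C)/[CH:8]=[S+:1]/[O-:9].C[C:3]#[C:2]c1cccnc1>>CC(C)[C@H:8]1[S:1][O:9][C:3](C)=[C:2]1c1cccnc1`. As drawn, from left to right, this step is a 1,3-dipolar cycloaddition of a sulfine (a thiocarbonyl oxide) to an alkyne. Two bonds form, C8-C2 and O9-C3. C8-S1 drops to a single bond and C2-C3 drops to a double bond, and the product holds a ring of five atoms: C8, S1, O9, C3 and C2. At the saddle point the reacting atoms form a ring of five atoms. The saddle point and the minima on both sides were optimised at B3LYP-D3(BJ)/def2-SVP in the gas phase, and every other level here is a single point on those geometries. How high is the barrier at each level, and what separates the two ends of the path?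

Energies are given in electronic energy at B3LYP-D3(BJ)/def2-SVP in the gas phase, unless something else is named, and a barrier is counted from the complex of the two partners. What does the dispersion term of the geometry's own level contribute? At B3LYP-D3(BJ)/def2-SVP, in electronic energy, the D3(BJ) dispersion term lowers the barrier, counted from the complex of the two partners, by 2.0 kcal/mol. What does a move to M06-2X/6-311+G(d,p) do? In electronic energy in the gas phase, the change from B3LYP-D3(BJ)/def2-SVP to M06-2X/6-311+G(d,p)//B3LYP-D3(BJ)/def2-SVP raises the barrier, counted from the complex of the two partners, by 4.2 kcal/mol. And what of M06-2X/def2-TZVP, the same functional on another basis set? In electronic energy in the gas phase, the change from B3LYP-D3(BJ)/def2-SVP to M06-2X/def2-TZVP//B3LYP-D3(BJ)/def2-SVP raises the barrier, counted from the complex of the two partners, by 8.5 kcal/mol. What does the last level do? In electronic energy in the gas phase, the change from B3LYP-D3(BJ)/def2-SVP to ωB97X-D/def2-SVP//B3LYP-D3(BJ)/def2-SVP raises the barrier, counted from the complex of the two partners, by 4.0 kcal/mol.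

With the shifts told, the barriers themselves come in the same order of levels. Keeping the structures of the saddle point and of the minima on both sides as B3LYP-D3(BJ)/def2-SVP gave them, the barrier in electronic energy above the complex of the two partners in the gas phase is 19.8 kcal/mol at B3LYP-D3(BJ)/def2-SVP, 21.8 kcal/mol at B3LYP/def2-SVP, 24.1 kcal/mol at M06-2X/6-311+G(d,p), 28.3 kcal/mol at M06-2X/def2-TZVP and 23.8 kcal/mol at ωB97X-D/def2-SVP.

The two ends of the path come next, again level by level. The calculation places the step at a reaction energy of -54.3 kcal/mol in electronic energy between the minima at the two ends of the path at B3LYP-D3(BJ)/def2-SVP in the gas phase. Beside it stands a reaction energy of -51.7 kcal/mol in electronic energy between the minima at the two ends of the path at B3LYP/def2-SVP//B3LYP-D3(BJ)/def2-SVP in the gas phase. The next level gives a reaction energy of -53.4 kcal/mol in electronic energy between the minima at the two ends of the path at M06-2X/6-311+G(d,p)//B3LYP-D3(BJ)/def2-SVP in the gas phase. After it comes a reaction energy of -44.5 kcal/mol in electronic energy between the minima at the two ends of the path at M06-2X/def2-TZVP//B3LYP-D3(BJ)/def2-SVP in the gas phase. The remaining level gives a reaction energy of -60.2 kcal/mol in electronic energy between the minima at the two ends of the path at ωB97X-D/def2-SVP//B3LYP-D3(BJ)/def2-SVP in the gas phase.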